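`CN1[CH2:9][C:2]([Si](C)(C)C)=[C:7](C)[CH2:5]1>>Cn1[cH:9][c:2]([Si](C)(C)C)[c:7](C)[cH:5]1.[H][H]`

`CC(C)[C:2]1=[C:7](C)[CH2:5]N(C)[CH2:9]1>>CC(C)[c:2]1[c:7](C)[cH:5]n(C)[cH:9]1.[H][H]`

One class holds both reactions shown: taken from left to right as drawn, either one is a loss of dihydrogen from a five-membered ring (a 1,4-elimination across the ring).

In the trimethylsilyl member and in the isopropyl member alike, the left-hand side is a single molecule built on a five-membered ring of one nitrogen and four carbons. The nitrogen carries a methyl group and stands between C5 and C9; C5 bears H5, C9 bears H9, and the ring double bond is C2-C7, with a methyl group on C7. The right-hand side of each is two molecules: the ring compound, with one hydrogen remaining on each of C5 and C9, and a molecule of dihydrogen. Reading across the arrow, H9-C9 and C5-H5 are gone, and H9-H5 is the new bond. In the ring, C2-C7 drops to a single bond, C9-C2 rises to a double bond, and C7-C5 rises to a double bond.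

One group separates the two members. The trimethylsilyl member has a trimethylsilyl group on C2, joined through its silicon, and the isopropyl member has an isopropyl group on C2, joined through its central carbon. The group stands on C2 on both sides of the arrow. C2 is itself an atom whose ring bonds change; it is next to C9, whose bond to H9 is gone, and two bonds away from C5, whose bond to H5 is gone.

One definition serves both members: right-hand side less left-hand side, taken between the separate, relaxed molecules of the two sides; structures are not part of the comparison: reactants and products are those optimised at B3LYP-D3(BJ)/def2-SVP for both levels; neither the kind of energy nor the medium changes: each number is an electronic reaction energy in the gas phase; lower means more negative or less positive, and a lower member is named only where the two differ by more than 1.0 kcal/mol.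

At B3LYP-D3(BJ)/def2-SVP the trimethylsilyl member shows a reaction energy of 3.9 kcal/mol, the isopropyl member one of 6.8 kcal/mol, so that the trimethylsilyl member lies 2.9 kcal/mol lower.

At B3LYP-D3(BJ)/def2-TZVP the reaction energy of the trimethylsilyl member is 2.8 kcal/mol and that of the isopropyl member 5.8 kcal/mol; the difference comes to 3.0 kcal/mol, and the lower value belongs to the trimethylsilyl member.

The isopropyl member's reaction energy less the trimethylsilyl member's equals the energy of an exchange on paper, in which the isopropyl member's reaction runs forwards and the trimethylsilyl member's backwards.

The step from B3LYP-D3(BJ)/def2-SVP to B3LYP-D3(BJ)/def2-TZVP changes the reaction energy of the trimethylsilyl member by -1.1 kcal/mol and that of the isopropyl member by -1.0 kcal/mol; the difference between the two changes by 0.1 kcal/mol, from +2.9 kcal/mol to +3.0 kcal/mol.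

For 213 pairs from 178 reactions of the class, the median shift of a reaction energy is 1.0 kcal/mol in size, the median change of a difference 0.1 kcal/mol; eight in ten differences change by 0.2 kcal/mol or less; a lower member can be named at B3LYP-D3(BJ)/def2-SVP in 88 pairs: at B3LYP-D3(BJ)/def2-TZVP the same member is lower in 85, the other in none, and the call is too close in 3; this pair was itself counted.

For one more pair from the class, take the difference as it stands at B3LYP-D3(BJ)/def2-SVP and use that value at B3LYP-D3(BJ)/def2-TZVP: eight pairs out of ten stay within 0.2 kcal/mol; of the 88 ranked pairs the ranking survives in 85; for a single reaction energy the median shift is 1.0 kcal/mol, two times the difference's 0.1 kcal/mol or more; the accuracy of either level is not what these counts test.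

This pair: a change of 0.1 kcal/mol in the difference, within the 0.2 kcal/mol that covers eight pairs in ten; at B3LYP-D3(BJ)/def2-SVP as at B3LYP-D3(BJ)/def2-TZVP, the lower reaction energy belongs to the trimethylsilyl member.

How often such an estimate holds was counted on some computed cases of the class; for further cases it may hold less often.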